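The forecaster could see the two starting molecules, the product, the bonds that change, the level and the medium, and it could see no number from the calculation: no energy, no length, no bond order. Here is the step as drawn: `C=C[N:6]=[N+:5]=[N-:2].CCC[C:7]#[C:3]C>>C=C[n:6]1[n:5][n:2][c:7](CCC)[c:3]1C`. As drawn, from left to right, this step is a 1,3-dipolar cycloaddition of an azide to an alkyne. Partner A is `C=C[N:6]=[N+:5]=[N-:2]`, which bears N2, N5 and N6, and partner B is `C[C:3]#[C:7]CCC`, which bears C3 and C7.

Start with what the drawing gives anyone who reads it at the bench. The vinyl group sits on N6, the methyl group on C3 and the propyl chain on C7. As drawn, N5 carries the formal positive charge of the azide and N2 the formal negative one. C3 and C7 are joined by a triple bond in partner B. Two bonds form, N6-C3 and N2-C7. The product ring has five atoms, and three of them are nitrogen. In that ring N6, N5 and N2 lie in a row, and C3 and C7 close it. Neither ring nitrogen carries a formal charge in the product as drawn, and the vinyl group stays on its nitrogen.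

From that drawing the forecaster reasoned that the alkyne carried nothing to activate it. The forecaster argued that the azide would lose conjugation as it bent. It thought the vinyl group on N6 would add a bit to the barrier. The forecaster judged that neither partner offered a strong electronic match. From these points it would name a single figure for the barrier.

For the geometry, the forecaster reasoned that N2 was the more open end of the azide, and mistook it for the more nucleophilic end, which in an azide is the substituted nitrogen, here N6. It thought C7 would be more open than C3 because C3 stood next to the vinyl group on N6. N2-C7 should then be the shorter forming bond and N6-C3 the longer one. Last, the forecaster reasoned that forming the product ring would release a great deal of energy. It concluded that the transition state would be early.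

Now to the calculation, and to the saddle point itself, which comes with a single imaginary frequency of 348i cm-1. Which bond does the moving in that mode? Of the stretching of the two forming bonds in the imaginary mode, N2-C7 makes up 70%.

The terminal nitrogen and the propyl-bearing carbon make one contact. The optimised structure has an N2-C7 distance of 2.12 Å at the transition state. The forecast of 2.15 Å for N2-C7 came out 0.03 Å too long, which counts as a hit. The vinyl-bearing nitrogen and the methyl-bearing carbon make the other contact, with an N6-C3 distance of 2.27 Å. The forecast of 2.30 Å for N6-C3 came out 0.03 Å too long, which counts as a hit. For scale, the finished ring has an N2-C7 distance of 1.37 Å at the product end of the path and an N6-C3 distance of 1.37 Å.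

Lengths are one gauge and bond orders another. Bond orders are Wiberg bond orders in the IAO basis and charges are IAO charges, at B3LYP-D3(BJ)/def2-SVP. The saddle point carries N2-C7 with a bond order of 0.31 at the transition state and N6-C3 with a bond order of 0.23. N2-C7 has covered 24% of the way to its product bond order, and N6-C3 has covered 19% of the way to its product bond order. The two forming bonds have made 22% of their change in bond order on average. On where the transition state sits, the blind forecast that the transition state would be early holds: the transition state is early. The pair of new contacts shows a synchronicity of 0.89 at the transition state. Inside the partners, the saddle point has N5-N2 with a bond order of 2.10 at the transition state and C3-C7 with a bond order of 2.46. Along the path the bonds change in one stage.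

A look at the charges on the two ends of that contact comes next. The vinyl-bearing nitrogen shows N6 with a charge of -0.26 e at the reactant end of the path, then N6 with a charge of -0.19 e at the transition state. The methyl-bearing carbon shows C3 with a charge of -0.07 e at the reactant end of the path, then C3 with a charge of -0.01 e at the transition state. The frontier orbitals of the two partners offer one comparison. The gap from the HOMO of partner A to the LUMO of partner B at B3LYP-D3(BJ)/def2-SVP, 7.8 eV, is larger than the gap from the HOMO of partner B to the LUMO of partner A at B3LYP-D3(BJ)/def2-SVP, 5.6 eV.

Then comes the cost of the step, and energies need a convention. What follows is electronic energy with zero-point energy at ωB97M-V/def2-TZVP on geometries from B3LYP-D3(BJ)/def2-SVP in the gas phase, with each barrier counted from the separated molecules, wherever nothing else is named. Bending each partner out of its relaxed shape is the bill to look at here. The electronic distortion energy of partner B at B3LYP-D3(BJ)/def2-SVP in the gas phase, 9.0 kcal/mol, is smaller than that of partner A, 19.7 kcal/mol. The 19.7 kcal/mol of electronic energy to distort partner A, the 9.0 kcal/mol of electronic energy to distort partner B and the electronic interaction energy of -13.8 kcal/mol between them add up to the barrier of 14.9 kcal/mol in electronic energy above the separated molecules at B3LYP-D3(BJ)/def2-SVP in the gas phase. A change of medium is the next thing a chemist asks about. At B3LYP-D3(BJ)/def2-SVP, in electronic energy, a conductor-like polarizable continuum model of acetonitrile in place of the gas phase raises the barrier, counted from the separated molecules, by 1.5 kcal/mol. At B3LYP-D3(BJ)/def2-SVP, in electronic energy, a conductor-like polarizable continuum model of toluene in place of the gas phase moves the barrier, counted from the separated molecules, by 0.9 kcal/mol: the two values count as about the same. From start to finish, the step as a whole carries a -66.5 kcal/mol reaction energy at ωB97M-V/def2-TZVP//B3LYP-D3(BJ)/def2-SVP in the gas phase, in electronic energy with zero-point energy, between the separate, relaxed molecules of the two sides.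

That leaves the height of the climb, taken across several levels. The barrier in electronic energy with zero-point energy above the separated molecules in the gas phase, always with the saddle point and the minima on both sides as optimised at B3LYP-D3(BJ)/def2-SVP, comes to 15.5 kcal/mol at B3LYP-D3(BJ)/def2-SVP, 20.6 kcal/mol at B3LYP/6-31G(d), 21.9 kcal/mol at M06-2X/6-311+G(d,p), 20.2 kcal/mol at M06-2X/6-31G(d) and 21.9 kcal/mol at ωB97M-V/def2-TZVP. The blind forecast of 25.0 kcal/mol for the barrier in electronic energy with zero-point energy above the separated molecules at ωB97M-V/def2-TZVP//B3LYP-D3(BJ)/def2-SVP in the gas phase came out 3.1 kcal/mol too high.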